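What sits on the reacting atoms? In `N#Cc1cccc([C:4]#[N+:1][O-:5])c1`, C4 carries an aryl ring with a cyano group in the meta position, and C4 is joined to N1, which is joined to O5. In `C/[CH:7]=[CH:2]/C=O`, the double bond C2-C7 has an aldehyde group on C2 and a methyl group on C7. Written out, the step is `N#Cc1cccc([C:4]#[N+:1][O-:5])c1.C/[CH:7]=[CH:2]/C=O>>C[C@@H:7]1[O:5][N:1]=[C:4](c2cccc(C#N)c2)[C@H:2]1C=O`.

The step drawn here, read from left to right, is a 1,3-dipolar cycloaddition of a nitrile oxide to an alkene.

What has to change? Two bonds must form, C4-C2 and O5-C7, while C2-C7 drops to a single bond and N1-C4 drops to a double bond. The product as drawn holds a ring of five atoms: O5, N1, C4, C2 and C7.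

What could be said of the cost before any calculation? The forecaster reasoned that the cyano group should weaken the normal-demand interaction of the dipole. The forecaster mistakenly thought that the aldehyde should keep the inverse-demand pathway open, whereas an acceptor on the alkene favours the normal-demand one. The methyl group on C7 was expected to add a penalty at the oxygen end. Lost conjugation in both partners should cost something as well. For the reaction energy, the forecaster reasoned that exchanging the carbon-carbon pi bond and the pi system of the dipole for two sigma bonds should be downhill. It expected lost conjugation between the aryl ring and the former dipole to offset that in part, but this premise is mistaken, as the aryl ring stays conjugated with the N1-C4 double bond in the product.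

So how high is the barrier, and counted from where? Unless something else is named, an energy here is an electronic energy at ωB97M-V/def2-TZVP on geometries from B3LYP-D3(BJ)/def2-SVP in the gas phase, and a barrier is counted from the separated molecules. The calculation gives a barrier in electronic energy above the separated molecules at ωB97M-V/def2-TZVP//B3LYP-D3(BJ)/def2-SVP in the gas phase that comes to 10.0 kcal/mol. The blind forecast of 13.5 kcal/mol for the barrier in electronic energy above the separated molecules at ωB97M-V/def2-TZVP//B3LYP-D3(BJ)/def2-SVP in the gas phase lies 3.5 kcal/mol over the calculated value.

But is that the barrier one should quote? Start with the vibrations: the saddle point has a barrier in electronic energy with zero-point energy above the separated molecules at ωB97M-V/def2-TZVP//B3LYP-D3(BJ)/def2-SVP in the gas phase that comes to 11.0 kcal/mol. The enthalpy of activation is the difference in enthalpy between the saddle point and the starting molecules, with zero-point and thermal energy counted in. For this step the calculation arrives at a barrier in enthalpy above the separated molecules at ωB97M-V/def2-TZVP//B3LYP-D3(BJ)/def2-SVP in the gas phase that comes to 10.5 kcal/mol. What of free energy? The harmonic treatment brings a barrier in free energy (harmonic, 1 atm) above the separated molecules at ωB97M-V/def2-TZVP//B3LYP-D3(BJ)/def2-SVP in the gas phase that comes to 24.3 kcal/mol. Does the handling of the low modes matter? Grimme's treatment comes to a barrier in free energy (low modes after Grimme, 1 atm) above the separated molecules at ωB97M-V/def2-TZVP//B3LYP-D3(BJ)/def2-SVP in the gas phase that comes to 24.9 kcal/mol. And the standard state? The harmonic route then has a barrier in free energy (harmonic, 1 M) above the separated molecules at ωB97M-V/def2-TZVP//B3LYP-D3(BJ)/def2-SVP in the gas phase that comes to 22.4 kcal/mol, and the route through Grimme's low modes has a barrier in free energy (low modes after Grimme, 1 M) above the separated molecules at ωB97M-V/def2-TZVP//B3LYP-D3(BJ)/def2-SVP in the gas phase that comes to 23.0 kcal/mol.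

Is the electronic figure tied to one method? On the geometries optimised at B3LYP-D3(BJ)/def2-SVP, the saddle point's and those of the minima on both sides, the barrier in electronic energy above the separated molecules in the gas phase comes to 5.1 kcal/mol at B3LYP-D3(BJ)/def2-SVP, 8.5 kcal/mol at M06-2X/6-31G(d), 5.4 kcal/mol at PBE0-D3(BJ)/def2-SVP and 10.0 kcal/mol at ωB97M-V/def2-TZVP. How far does each method stand from the level of the geometry? In one comparison, set against B3LYP-D3(BJ)/def2-SVP, M06-2X/6-31G(d)//B3LYP-D3(BJ)/def2-SVP raises the barrier, counted from the separated molecules, by 3.4 kcal/mol, both in electronic energy in the gas phase. In the second, set against B3LYP-D3(BJ)/def2-SVP, PBE0-D3(BJ)/def2-SVP//B3LYP-D3(BJ)/def2-SVP moves the barrier, counted from the separated molecules, by 0.3 kcal/mol, which counts as about the same, both in electronic energy in the gas phase.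

What remains is the medium. Going from the gas phase to a conductor-like polarizable continuum model of acetonitrile at B3LYP-D3(BJ)/def2-SVP, in electronic energy, raises the barrier, counted from the separated molecules, by 3.5 kcal/mol. Beside it, going from the gas phase to the SMD (solvation model based on density) continuum model of acetonitrile at B3LYP-D3(BJ)/def2-SVP, in electronic energy, raises the barrier, counted from the separated molecules, by 3.5 kcal/mol. For the other solvent, going from the gas phase to a conductor-like polarizable continuum model of toluene at B3LYP-D3(BJ)/def2-SVP, in electronic energy, raises the barrier, counted from the separated molecules, by 1.8 kcal/mol. With its second model, going from the gas phase to the SMD (solvation model based on density) continuum model of toluene at B3LYP-D3(BJ)/def2-SVP, in electronic energy, raises the barrier, counted from the separated molecules, by 2.8 kcal/mol.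

Where does the step lead? The step shows a -30.0 kcal/mol reaction energy in electronic energy between the minima at the two ends of the path at B3LYP-D3(BJ)/def2-SVP in the gas phase. Its end points have a -39.6 kcal/mol reaction energy in electronic energy between the minima at the two ends of the path at ωB97M-V/def2-TZVP//B3LYP-D3(BJ)/def2-SVP in the gas phase. The two sides have a -47.1 kcal/mol reaction energy in electronic energy between the separate, relaxed molecules of the two sides at ωB97M-V/def2-TZVP//B3LYP-D3(BJ)/def2-SVP in the gas phase. The blind forecast of -38.0 kcal/mol for the reaction energy in electronic energy between the separate, relaxed molecules of the two sides at ωB97M-V/def2-TZVP//B3LYP-D3(BJ)/def2-SVP in the gas phase lies 9.1 kcal/mol over the calculated value.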